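`[H]/[N:4]=[CH:5]/C[CH:1](N)[OH:2]`

At the saddle point the reacting atoms form a ring of six: C1, O2, H2, N4, C5 and H1. The reactant `[H]/[N:4]=[CH:5]/C[CH:1](N)[OH:2]` carries on C1 an amino group, a hydroxyl group and the hydrogen H1, and a methylene group links C1 to the imine carbon C5. The product is `N[C:1](C[CH2:5][NH2:4])=[O:2]`. Reading the two structures side by side, two hydrogens change places in this step. The bond C1-H1 breaks and C5-H1 forms, which places H1 on the former imine carbon. The bond O2-H2 breaks and N4-H2 forms, which places H2 on the nitrogen. C1-O2 rises to a double bond, and C5-N4 drops to a single bond. The carbon that held the hydroxyl group thus ends as the carbon of an amide, and the imine ends as a primary amine.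

How high is the barrier for this double transfer, and how much does the answer depend on the level at which the energy is evaluated? A convention is needed at this point: unless something else is named, an energy here is an electronic energy at B3LYP-D3(BJ)/def2-SVP in the gas phase, and a barrier is counted from the minimum at the reactant end of the path. All other levels enter as single points on the structures optimised there.

The shifts come ahead of the barriers themselves. As to the dispersion correction, at B3LYP-D3(BJ)/def2-SVP, in electronic energy, the D3(BJ) dispersion term moves the barrier, counted from the minimum at the reactant end of the path, by 0.6 kcal/mol, which counts as about the same. For the next level, going from B3LYP-D3(BJ)/def2-SVP to M06-2X/def2-TZVP//B3LYP-D3(BJ)/def2-SVP, in electronic energy in the gas phase, raises the barrier, counted from the minimum at the reactant end of the path, by 7.2 kcal/mol. For the remaining one, going from B3LYP-D3(BJ)/def2-SVP to ωB97M-V/def2-TZVP//B3LYP-D3(BJ)/def2-SVP, in electronic energy in the gas phase, raises the barrier, counted from the minimum at the reactant end of the path, by 5.5 kcal/mol.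

What do the barriers themselves amount to? In the calculation, with the saddle point and the minima on both sides kept as optimised at B3LYP-D3(BJ)/def2-SVP, the barrier in electronic energy above the minimum at the reactant end of the path in the gas phase comes to 45.9 kcal/mol at B3LYP-D3(BJ)/def2-SVP, 46.6 kcal/mol at B3LYP/def2-SVP, 53.1 kcal/mol at M06-2X/def2-TZVP and 51.4 kcal/mol at ωB97M-V/def2-TZVP.

What separates the two ends of the path? The geometry's own level yields a reaction energy of -26.9 kcal/mol in electronic energy between the minima at the two ends of the path at B3LYP-D3(BJ)/def2-SVP in the gas phase. Leaving out the dispersion term yields a reaction energy of -27.1 kcal/mol in electronic energy between the minima at the two ends of the path at B3LYP/def2-SVP//B3LYP-D3(BJ)/def2-SVP in the gas phase. Next comes a reaction energy of -24.7 kcal/mol in electronic energy between the minima at the two ends of the path at M06-2X/def2-TZVP//B3LYP-D3(BJ)/def2-SVP in the gas phase. The series closes with a reaction energy of -25.3 kcal/mol in electronic energy between the minima at the two ends of the path at ωB97M-V/def2-TZVP//B3LYP-D3(BJ)/def2-SVP in the gas phase.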